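Imino, amino and methyl groups sit on or next to the reacting atoms of the reaction `[H]/N=[C:9]1\[O:4][C@H:8](C)[C@@H:6]1N>>C[CH:8]=[O:4].N=[C:9]=[CH:6]N`. Sorted by what happens to the bonds, this step stands with steps that start from one molecule, from two public data sets, recomputed at one level, in which likewise a carbon-carbon bond breaks, a carbon-oxygen bond breaks, a carbon-carbon single bond becomes a double bond and a carbon-oxygen single bond becomes a double bond. Membership goes by the changing bonds and by which of them share an atom, not by what else the molecule bears; the largest member has 9 non-hydrogen atoms. The reactant `[H]/N=[C:9]1\[O:4][C@H:8](C)[C@@H:6]1N` is an oxetane, a four-membered ring of O4, C8, C6 and C9. C9, one neighbour of the ring oxygen O4, carries an exocyclic imine group whose nitrogen bears one hydrogen. C8, the other neighbour of O4, carries a methyl group and a hydrogen. C6 lies between C8 and C9 and carries an amino group and a hydrogen; C8 and C6 are both drawn as stereocentres. Two ring bonds break, C8-C6 and O4-C9, and these two share no atom. Each of the other two ring bonds rises to a double bond: C9-C6 and C8-O4. At the saddle point the reacting atoms C8, O4, C9 and C6 form a ring of four atoms. One molecule gives two. In the acetaldehyde `C[CH:8]=[O:4]`, C8 bears the methyl group and a hydrogen and has its new double bond to O4. In the ketenimine `N=[C:9]=[CH:6]N`, C9 has double bonds to C6 and to the imine nitrogen, and C6 bears the amino group and a hydrogen. The two barriers told here count from the minimum at the reactant end of the path; in this class one molecule passes through the saddle point; all at B3LYP-D3(BJ)/def2-SVP, geometries and harmonic frequencies too, as an ideal gas at 298.15 K and 1 atm. To the electronic barrier are added the changes in zero-point energy and thermal enthalpy and the entropy term, which is minus the temperature times the change in entropy. This step's barrier is 52.2 kcal/mol in electronic energy and 48.0 kcal/mol in free energy: a correction of -4.2 kcal/mol. -1.0 kcal/mol is the entropy term by itself: translation and nearly all rotation of the single molecule carry through to the saddle point unchanged. 90 steps of the class are counted: their median correction is -3.5 kcal/mol, and four of five run from -4.6 kcal/mol to -2.7 kcal/mol; this step's correction lies inside that range. A margin of 1.1 kcal/mol around the electronic barrier less 3.5 kcal/mol took in at least four in five of these steps: keep it for a further step. The rule's answer for this step is 48.7 kcal/mol, the calculated barrier 48.0 kcal/mol; they part by 0.7 kcal/mol: inside the margin. This step's electronic barrier is better taken from ωB97M-V/def2-TZVP, which on the same geometries gives 60.6 kcal/mol.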